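Both paths today leave from one and the same starting structure, `N#C[C:2]1=[C:1](Br)[C@H:9]2O[C@@H:4]1[CH:7]=[CH:8]2`. Read it with me. C9 and C4 are the bridgeheads, and three bridges join them. One bridge is a single oxygen atom. One runs through C1 and C2, a double bond with bromine on C1 and the cyano group on C2. The third runs through C7 and C8, a double bond with only hydrogens on it.

What can leave? Either carbon bridge can, and in both cases the oxygen stays in a five-membered ring. That is the fork.

Here is the loss of more substituted bridge: `N#C[C:2]1=[C:1](Br)[C@H:9]2O[C@@H:4]1[CH:7]=[CH:8]2>>N#C[C:2]#[C:1]Br.o1[cH:9][cH:8][cH:7][cH:4]1`. C9-C1 and C4-C2 break. What departs is `N#CC#CBr`, and the ring that stays is `[cH:7]1[cH:8][cH:9]o[cH:4]1`. In that ring C9-C8 rises to a double bond, as does C7-C4, and C8-C7 drops to a single bond, while in the departing bridge C1-C2 rises to a triple bond.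

The other path is the loss of less substituted bridge: `N#C[C:2]1=[C:1](Br)[C@@H:9]2O[C@H:4]1[CH:7]=[CH:8]2>>N#C[c:2]1[c:1](Br)[cH:9]o[cH:4]1.[CH:8]#[CH:7]`. The starting structure is drawn here as the mirror image of the one above, but either enantiomer can take either path. Now C9-C8 and C4-C7 break. What departs is `C#C`, and the ring that stays is `N#C[c:2]1[cH:4]o[cH:9][c:1]1Br`, with bromine and the cyano group still on it. In this ring C9-C1 rises to a double bond, as does C2-C4, and C1-C2 drops to a single bond, while in the departing bridge C7-C8 rises to a triple bond.

You see the same skeleton and the same number of bonds lost, but a different pair each time. Two questions stand open. How high is the barrier on each path, counted from that common structure? And can the calculation tell the two paths apart?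

You also want to watch the bonds on the way up, and for that you need a yardstick: bond orders are Wiberg bond orders in the IAO basis and charges are IAO charges, at B3LYP-D3(BJ)/def2-SVP.

How far has each pair come at its transition state? Take the pair that holds the substituted bridge. C9-C1 has covered 48% of the way to its product bond order at the transition state of the loss of more substituted bridge path, and C4-C2 has covered 77% of the way to its product bond order. Now take the pair that holds the bare bridge. C9-C8 has covered 63% of the way to its product bond order at the transition state of the loss of less substituted bridge path, and C4-C7 has covered 59% of the way to its product bond order.

With both saddle points in view, you can turn to energy. What follows is electronic energy at ωB97M-V/def2-TZVP on geometries from B3LYP-D3(BJ)/def2-SVP in the gas phase wherever nothing else is named, with each barrier counted from the reactant at its lowest located minimum. How high are the two barriers? The barrier in electronic energy above the reactant at its lowest located minimum at ωB97M-V/def2-TZVP//B3LYP-D3(BJ)/def2-SVP in the gas phase on the loss of less substituted bridge path, 43.3 kcal/mol, and that on the loss of more substituted bridge path, 42.5 kcal/mol, are about the same. Put as a single gap, the barrier in electronic energy above the reactant at its lowest located minimum at ωB97M-V/def2-TZVP//B3LYP-D3(BJ)/def2-SVP in the gas phase of the loss of more substituted bridge path and that of the loss of less substituted bridge path lie 0.8 kcal/mol apart, which counts as about the same. Can you name a path from that? The loss of more substituted bridge path and the loss of less substituted bridge path lie too close to name a winner.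

What, then, sets the two transition states apart? Let us go one question at a time. Look again at the pair on the substituted bridge: which of its two bonds has come further? At the transition state of the loss of more substituted bridge path, C4-C2 is further along than C9-C1. Where do the saddle points stand on their paths? The transition state is late in both paths.

Now the charges. At the bridgeheads, which stay in the ring on either path, the two paths are about the same in the charge on C9 and the charge on C4, all at the transition state. Turn next to the carbons of the departing bridges. The substituted bridge shows C2 with a charge of -0.14 e at the transition state of the loss of more substituted bridge path and C1 with a charge of -0.12 e. The bare bridge shows C7 with a charge of -0.21 e at the transition state of the loss of less substituted bridge path and C8 with a charge of -0.20 e.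

And the two product sides? The reaction energy in electronic energy between the separate, relaxed molecules of the two sides at ωB97M-V/def2-TZVP//B3LYP-D3(BJ)/def2-SVP in the gas phase on the loss of more substituted bridge path, 22.7 kcal/mol, is higher than that on the loss of less substituted bridge path, 19.4 kcal/mol.

One comparison remains, and how far the gap hangs on the method is for you to judge: the barrier in electronic energy above the reactant at its lowest located minimum at B3LYP-D3(BJ)/def2-SVP in the gas phase on the loss of more substituted bridge path, 32.9 kcal/mol, is lower than that on the loss of less substituted bridge path, 39.2 kcal/mol.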